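Two chlorine atoms, an ester group and a tert-butyl group sit on or next to the reacting atoms of this step: `[Cl:4][C:6][Cl:3].COC(=O)[C:7]#[C:5]C(C)(C)C>>COC(=O)[C:7]1=[C:5](C(C)(C)C)[C@@:6]1([Cl:4])[Cl:3]`. As drawn, from left to right, this step is an addition of a singlet carbene to an alkyne (a cyclopropene forms).

One molecule is a single carbon, C6, that carries Cl3 and Cl4 and nothing else: two substituents, no hydrogen and no formal charge as drawn. The other molecule is a methyl ester whose chain holds a carbon-carbon triple bond, C7-C5. This triple bond is internal, for neither C7 nor C5 bears a hydrogen. C7 is joined directly to the carbonyl carbon of the ester group, which also holds a methoxy oxygen. C5 is joined directly to the quaternary carbon of the tert-butyl group, which carries three methyl groups. The two ends of the alkyne thus bear different groups. Two bonds form, C6-C7 and C6-C5, and both start from the same carbon. In the same step C7-C5 drops to a double bond. Cl3 and Cl4 stay attached to C6 in the drawn product. No atom of either molecule is lost, no hydrogen moves, and the ester group stays on C7 while the tert-butyl group stays on C5. New in the product is a three-membered ring of C5, C6 and C7, in which C6 now bears four single bonds: two to chlorine and two to ring carbons.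

Barriers from the complex of the two partners, in electronic energy, in the gas phase, on geometries optimised at B3LYP-D3(BJ)/def2-SVP. A complex of the two molecules lies 7.5 kcal/mol below them at B3LYP-D3(BJ)/def2-SVP, and the saddle point 5.3 kcal/mol below them: counted from the separated molecules the barrier would be negative, so the barriers here count from the complex. Keep basis-set superposition in mind: with a double-zeta basis, partners that sit close use each other's basis functions, so the complex and the saddle point both come out a few kcal/mol too low relative to the separated molecules. This step's barrier is 2.2 kcal/mol at B3LYP-D3(BJ)/def2-SVP and 4.5 kcal/mol at ωB97M-V/def2-TZVP: it moves by +2.3 kcal/mol. In its class, 111 steps computed alike, the same change comes to +3.5 kcal/mol in the median and to between +2.4 kcal/mol and +5.5 kcal/mol in eight of ten: this step lies under the lower end of that span. A next step of this class computed alike: its barrier at B3LYP-D3(BJ)/def2-SVP plus the class's median, give or take 2.0 kcal/mol, is what to expect at ωB97M-V/def2-TZVP: it held in eight of ten or more of these steps. On this step itself 2.2 kcal/mol with the median added gives 5.7 kcal/mol, 1.2 kcal/mol from the 4.5 kcal/mol at ωB97M-V/def2-TZVP: within that allowance; that allowance is the span's longer side: a step can lie beyond the nearer end of the span and within the allowance; taken as it is, the barrier at B3LYP-D3(BJ)/def2-SVP misses that at ωB97M-V/def2-TZVP by 2.3 kcal/mol; this step is one of the 111 steps counted.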